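The fluoro member: `O=[C:9]=[CH:8]F.FC(F)(F)[CH:4]=[O:3]>>O=[C:9]1[C@@H:8](F)[C@H:4](C(F)(F)F)[O:3]1`. The methyl member: `C[CH:8]=[C:9]=O.FC(F)(F)[CH:4]=[O:3]>>C[C@@H:8]1[C:9](=O)[O:3][C@H:4]1C(F)(F)F`. Taken from left to right as drawn, the one reaction is a [2+2] cycloaddition of a ketene with a carbonyl compound to a beta-lactone and so is the other.

The carbonyl partner is common to both reactions: `[O:3]=[CH:4]C(F)(F)F`, in which C4 carries a trifluoromethyl group and one hydrogen and is double-bonded to O3. The left-hand side of the fluoro member pairs it with the ketene `O=[C:9]=[CH:8]F`, and the left-hand side of the methyl member pairs it with the ketene `C[CH:8]=[C:9]=O`. In each ketene, C8 is double-bonded to C9, and C9 is double-bonded to an oxygen atom. The right-hand side of the fluoro member is the single molecule `O=[C:9]1[O:3][C@@H:4](C(F)(F)F)[C@@H:8]1F`, and that of the methyl member is `C[C@@H:8]1[C:9](=O)[O:3][C@H:4]1C(F)(F)F`. Each of these products is built on a four-membered ring. Going round it, one meets C9, C8, C4 and O3. The right-hand side has two bonds that the left-hand side lacks: C8-C4 and C9-O3 are both new bonds. C8-C9 drops to a single bond, and C4-O3 drops to a single bond. No pair of atoms comes apart. The one change from member to member is the group on C8: a fluorine atom in the fluoro member, a methyl group in the methyl member. On both sides of each reaction, that group sits directly on C8, an atom whose bonds change.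

At neither level is a structure relaxed again: reactants and products stand as optimised at B3LYP-D3(BJ)/def2-SVP; lower means further towards the negative; at 1.0 kcal/mol or less apart, two reaction energies are too close to call; only the level changes; the reaction energies stay electronic and in the gas phase; for both members the reaction energy is taken between the separate, relaxed molecules of the two sides, right-hand side less left-hand side. At B3LYP/def2-SVP the fluoro member shows a reaction energy of -45.2 kcal/mol, the methyl member one of -36.4 kcal/mol; the two differ by 8.8 kcal/mol, with the fluoro member the lower. For the reaction energy at B3LYP-D3(BJ)/def2-SVP the calculation returns -49.0 kcal/mol for the fluoro member and -40.9 kcal/mol for the methyl member; the fluoro member's reaction energy is the lower of the two, by 8.1 kcal/mol. On paper, the methyl member's reaction forwards and the fluoro member's backwards add up to an exchange, whose energy is the methyl member's reaction energy less the fluoro member's. Between B3LYP/def2-SVP and B3LYP-D3(BJ)/def2-SVP the shifts in reaction energy are -3.8 kcal/mol for the fluoro member, -4.5 kcal/mol for the methyl member: the difference goes from +8.8 kcal/mol to +8.1 kcal/mol, a change of 0.7 kcal/mol. For 461 pairs from 357 reactions of the class, the median sizes are 5.4 kcal/mol for the shift of a reaction energy and 0.9 kcal/mol for the change of a difference; in eight pairs out of ten the change stays at 1.5 kcal/mol or less; for the 396 pairs that can be ranked at B3LYP/def2-SVP, the ranking at B3LYP-D3(BJ)/def2-SVP is the same in 379, reversed in none and too close to call in 17; this pair is part of that count. For one more pair from the class, estimate the difference at B3LYP-D3(BJ)/def2-SVP by the one at B3LYP/def2-SVP; eight times out of ten the two lie within 1.5 kcal/mol; of the 396 ranked pairs the ranking survives in 379; one reaction energy alone shifts by 5.4 kcal/mol in the median, at least double the 0.9 kcal/mol of a difference; the counts compare one setting with the other and give no verdict on either level. The rule, applied to this pair, misses by 0.7 kcal/mol, within the 1.5 kcal/mol allowed; the ranking is the same both times: the fluoro member lies lower at B3LYP/def2-SVP and at B3LYP-D3(BJ)/def2-SVP.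

How often such an estimate holds was counted on some computed cases of the class; for further cases it may hold less often.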